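`[H]/N=[C:5]1/C[CH:7]1[NH2:4]`

Bonds to make and break, by label: C5-H7, C7-H7 and C7-C5, in `[H]/N=[C:5]1/C[CH:7]1[NH2:4]>>[H]/N=[CH:5]/C[C-:7]=[NH2+:4]`. A carbon-hydrogen bond forms, a carbon-carbon bond breaks, a carbon-hydrogen bond breaks and a carbon-nitrogen single bond becomes a double bond: this pattern the step shares with the other members of its class, steps that start from one molecule, all from two public data sets, all recomputed alike. Of a structure only the changing bonds, and which of them have an atom in common, decide on membership; 10 non-hydrogen atoms is the largest member's size.

Now the drawing. The reactant is a neutral molecule with no formal charges, built on a three-membered carbon ring: C5, C7 and one unlabelled methylene carbon, which is bonded to both of them. C5 carries no hydrogen; its substituent is an exocyclic imine, a double bond to a nitrogen with one hydrogen of its own. C7 carries H7 and an amino group, attached through N4, a nitrogen with two hydrogens. The ring bond joining the two substituted carbons is C7-C5, and this is the bond that breaks, which opens the ring. C7-H7 breaks and C5-H7 forms, which puts H7 on the imine carbon. C7-N4 rises to a double bond. At the saddle point three of the four named atoms form a ring, and the other lies outside it. New in the product: an open chain, with a formal negative charge on C7, now bare of hydrogen, and a formal positive charge on N4, the two atoms joined by that double bond.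

Gas phase, electronic energies, barriers from the minimum at the reactant end of the path; the geometries come from B3LYP-D3(BJ)/def2-SVP. The barrier of this step: 64.2 kcal/mol at B3LYP-D3(BJ)/def2-SVP; 68.5 kcal/mol at ωB97M-V/def2-TZVP; the move, +4.3 kcal/mol. In its class, 94 steps computed alike, the same change comes to +5.3 kcal/mol in the median and to between +0.8 kcal/mol and +9.3 kcal/mol in eight of ten: this step lies inside that span. To estimate the barrier at ωB97M-V/def2-TZVP of a next step computed alike, take its barrier at B3LYP-D3(BJ)/def2-SVP, add the median of the class and keep 4.5 kcal/mol as allowance; eight of ten or more of the counted steps lay inside. This step itself: 64.2 kcal/mol at B3LYP-D3(BJ)/def2-SVP against 68.5 kcal/mol at ωB97M-V/def2-TZVP, 4.3 kcal/mol apart; with the median added 69.5 kcal/mol, 1.0 kcal/mol apart: within the allowance. This step belongs to the 94 steps counted.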